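I begin with the bonds to be made and broken in `C[C@@H:9]1[C:8](=O)[CH:4]=[C:2]1c1ccoc1>>C/[CH:9]=[C:2](\c1ccoc1)[CH:4]=[C:8]=O`. One bond breaks: C8-C9. C2-C9 rises to a double bond. C8-C4 rises to a double bond. C4-C2 drops to a single bond.

Now I read the atoms off the drawing. C9 carries the methyl group and a hydrogen. C8 carries the carbonyl oxygen. C4 carries a hydrogen. C2 carries the furan ring, joined through one of that ring's carbons. The reactant holds a four-membered carbon ring. In the product those four carbons form an open chain. The furan ring stays as drawn on both sides.

As drawn, from left to right, this step is an electrocyclic ring opening of a cyclobutenone to a vinylketene.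

I want numbers now, and three things are open. How high is the saddle point? From which point do I count it? How far does the figure move when the geometries stay and the level changes?

Energies are given in electronic energy at ωB97M-V/def2-TZVP//B3LYP-D3(BJ)/def2-SVP in the gas phase, unless something else is named, and a barrier is counted from the reactant at its lowest located minimum. The step carries a 28.4 kcal/mol barrier above the reactant at its lowest located minimum, in electronic energy at ωB97M-V/def2-TZVP//B3LYP-D3(BJ)/def2-SVP in the gas phase.

Now the starting point. One molecule goes in here. There are no two partners, and I have no complex between them to count from. The reactant end of the path is a minimum in its own right, and I can start the count there as well. From that minimum, the calculation finds a 27.3 kcal/mol barrier above the minimum at the reactant end of the path, in electronic energy at ωB97M-V/def2-TZVP//B3LYP-D3(BJ)/def2-SVP in the gas phase.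

Next I turn to the level of theory. With the saddle point and the minima on both sides kept as optimised at B3LYP-D3(BJ)/def2-SVP, the barrier in electronic energy above the reactant at its lowest located minimum in the gas phase comes to 25.5 kcal/mol at B3LYP-D3(BJ)/def2-SVP, 25.9 kcal/mol at B3LYP-D3(BJ)/6-31G(d), 27.0 kcal/mol at PBE0-D3(BJ)/def2-TZVP, 29.4 kcal/mol at ωB97X-D/6-311+G(d,p) and 28.4 kcal/mol at ωB97M-V/def2-TZVP.

I hold these against the level that made the geometries, and I take them one at a time. With B3LYP-D3(BJ)/def2-SVP as the reference, B3LYP-D3(BJ)/6-31G(d)//B3LYP-D3(BJ)/def2-SVP moves the barrier, counted from the reactant at its lowest located minimum, by no more than 0.4 kcal/mol, which counts as about the same, in electronic energy in the gas phase. Next, with B3LYP-D3(BJ)/def2-SVP as the reference, PBE0-D3(BJ)/def2-TZVP//B3LYP-D3(BJ)/def2-SVP gives a barrier, counted from the reactant at its lowest located minimum, that is 1.5 kcal/mol higher, in electronic energy in the gas phase. And then, with B3LYP-D3(BJ)/def2-SVP as the reference, ωB97X-D/6-311+G(d,p)//B3LYP-D3(BJ)/def2-SVP gives a barrier, counted from the reactant at its lowest located minimum, that is 3.9 kcal/mol higher, in electronic energy in the gas phase.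

Where does the step lead? It leads to the vinylketene `C/[CH:9]=[C:2](/[CH:4]=[C:8]=O)c1ccoc1`. C9 keeps its methyl group and now has a double bond to C2. C2 keeps the furan ring. C4 links C2 and C8, and C8 ends the chain with double bonds to C4 and to its oxygen.

The step has a reaction energy between the minima at the two ends of the path, in electronic energy at B3LYP-D3(BJ)/def2-SVP in the gas phase that comes to 1.9 kcal/mol. The step also has a reaction energy between the minima at the two ends of the path, in electronic energy at ωB97M-V/def2-TZVP//B3LYP-D3(BJ)/def2-SVP in the gas phase that comes to 2.9 kcal/mol.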